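The forecaster could see the drawn structures of this step, the bonds that change, the level and the medium, but could see no computed number. The step is `CC[B:4](CC)[CH2:7]/[CH:9]=[CH:6]/COC>>CC[B:4](CC)[C@@H:6](COC)[CH:9]=[CH2:7]`. The step drawn here, read from left to right, is a 1,3-borotropic shift of an allylboron compound. On the left, boron carries two ethyl groups and sits on C7, the end of a three-carbon chain running through C9 to C6. C6 carries the methoxymethyl group. On the right, boron sits on C6, and the chain ends in a terminal alkene at C7. B4-C7 breaks and B4-C6 forms, while C9-C6 drops to a single bond and C7-C9 rises to a double bond.

The forecaster reasoned that the empty p orbital on boron would already overlap the pi bond in the reactant. It pictured boron bridging C7 and C6 in a compact cyclic arrangement. The shift was expected to be easy in itself, with the cost coming mainly from bending boron out of its trigonal plane and stretching the breaking bond. The forecaster reasoned that the ethyl groups on B4 and the methoxymethyl group on C6 would each raise the barrier a little. It judged the product to be somewhat less stable than the reactant. The forecaster concluded that the transition state should be central on the path. Both boron-carbon distances were expected to be stretched and close to each other, with the breaking bond a little shorter than the forming one. The forecaster guessed a figure for the barrier and for each of these two distances.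

What follows is electronic energy at PBE0-D3(BJ)/def2-TZVP on geometries from B3LYP-D3(BJ)/def2-SVP in the gas phase wherever nothing else is named, with each barrier counted from the reactant at its lowest located minimum. For the two ends of the step, the calculation reports a reaction energy in electronic energy between the separate, relaxed molecules of the two sides at PBE0-D3(BJ)/def2-TZVP//B3LYP-D3(BJ)/def2-SVP in the gas phase that comes to 1.7 kcal/mol. The climb between them comes out as a barrier of 9.5 kcal/mol in electronic energy above the reactant at its lowest located minimum at PBE0-D3(BJ)/def2-TZVP//B3LYP-D3(BJ)/def2-SVP in the gas phase. The blind forecast of 16.0 kcal/mol for the barrier in electronic energy above the reactant at its lowest located minimum at PBE0-D3(BJ)/def2-TZVP//B3LYP-D3(BJ)/def2-SVP in the gas phase lies 6.5 kcal/mol over the calculated value.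

One distance to look at is the bond from boron to C7. The reactant side has a B4-C7 distance of 1.59 Å at the reactant end of the path. The optimised structure has a B4-C7 distance of 1.86 Å at the transition state. The forecast of 2.15 Å for B4-C7 is 0.29 Å longer than the calculated value.

The other distance is the bond from boron to C6. The product side has a B4-C6 distance of 1.59 Å at the product end of the path. In the optimised structure the calculation places a B4-C6 distance of 1.78 Å at the transition state. The forecast of 2.25 Å for B4-C6 is 0.47 Å longer than the calculated value. Setting the two side by side, B4-C7 at the transition state, 1.86 Å, is longer than B4-C6, 1.78 Å. The forecast that the breaking bond would be a little shorter than the forming one does not hold.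

Distances are one measure, and electron sharing between the atoms is another. The charges are IAO charges and the bond orders are of Wiberg's kind, in the IAO basis, at B3LYP-D3(BJ)/def2-SVP. Around boron the calculation has B4-C6 with a bond order of 0.62 at the transition state and B4-C7 with a bond order of 0.56. Along the carbon chain it has C7-C9 with a bond order of 1.32 and C9-C6 with a bond order of 1.22. Boron itself appears as B4 with a charge of 0.35 e at the reactant end of the path and as B4 with a charge of 0.17 e at the transition state.

How far have the two boron bonds come? B4-C6 stands at 65% of its change in bond order, and B4-C7 stands at 45% of its change in bond order. B4-C6 is further along than B4-C7 at the transition state. On average the two forming and breaking bonds stand at 55% of their change in bond order at the transition state, and the calculation gives a synchronicity of 0.82 at the transition state. The path runs in two stages through a single transition state, with no minimum between them. The blind forecast that the transition state would be central holds: the transition state is central.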